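In `CCO[C:7](/[CH:1]=[CH:8]/COC[CH:5]=[CH2:2])=[CH2:3]` an ethoxy group stands on C7, which is double-bonded to the methylene end C3 and singly bonded to C1. C1 is double-bonded to C8. C8 carries a chain of methylene, oxygen and methylene that runs to C5, and C5 is double-bonded to the methylene end C2.

What happens to these atoms? The step is drawn as `CCO[C:7](/[CH:1]=[CH:8]/COC[CH:5]=[CH2:2])=[CH2:3]>>CCO[C:7]1=[CH:1][C@@H:8]2COC[C@@H:5]2[CH2:2][CH2:3]1`. The step drawn here, read from left to right, is an intramolecular Diels-Alder reaction. Two bonds form, C8-C5 and C3-C2. C1-C7 rises to a double bond, while C8-C1, C7-C3 and C5-C2 each drop to a single bond. The product `CCO[C:7]1=[CH:1][C@@H:8]2COC[C@@H:5]2[CH2:2][CH2:3]1` holds a six-membered carbon ring carrying the ethoxy group, fused to a five-membered ring that contains the oxygen. The shape of the transition state is cis: the two rings meet at C8-C5, and the atoms on its carbons that lie in neither ring are on the same side of that bond.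

How hard should the step be? The forecaster reasoned that an ethoxy-bearing diene and an unactivated alkene would lack a strong donor-acceptor match. It expected the ethoxy group to give some electronic assist. The forecaster thought the short tether would add a cost in bringing C8 and C5 close.

How much energy should the step release? The forecaster reasoned that trading two pi bonds for two sigma bonds would give a strong release. It expected the lost diene conjugation to take part of that back. It expected the same of the new fused rings and of the eclipsing in the five-membered ring.

Now to the energies. Unless the sentence names something else, read every energy as electronic energy at ωB97M-V/def2-TZVP on geometries from B3LYP-D3(BJ)/def2-SVP in the gas phase and every barrier as measured from the reactant at its lowest located minimum. For the climb to the saddle point, the calculation finds a 30.2 kcal/mol barrier at ωB97M-V/def2-TZVP//B3LYP-D3(BJ)/def2-SVP in the gas phase, in electronic energy, above the reactant at its lowest located minimum. The blind forecast of 27.0 kcal/mol for the barrier in electronic energy above the reactant at its lowest located minimum at ωB97M-V/def2-TZVP//B3LYP-D3(BJ)/def2-SVP in the gas phase proved 3.2 kcal/mol too low.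

Does that number stay put at other levels of theory? One set of structures, the saddle point and the minima on both sides as optimised at B3LYP-D3(BJ)/def2-SVP, gives a barrier in electronic energy above the reactant at its lowest located minimum in the gas phase of 24.5 kcal/mol at B3LYP-D3(BJ)/def2-SVP, 29.9 kcal/mol at B3LYP/6-31G(d), 28.7 kcal/mol at M06-2X/6-311+G(d,p), 29.6 kcal/mol at M06-2X/def2-TZVP and 30.2 kcal/mol at ωB97M-V/def2-TZVP. Each value can be set against the first one in that series. Going from B3LYP-D3(BJ)/def2-SVP to B3LYP/6-31G(d)//B3LYP-D3(BJ)/def2-SVP, in electronic energy in the gas phase, raises the barrier, counted from the reactant at its lowest located minimum, by 5.4 kcal/mol. Likewise, going from B3LYP-D3(BJ)/def2-SVP to M06-2X/6-311+G(d,p)//B3LYP-D3(BJ)/def2-SVP, in electronic energy in the gas phase, raises the barrier, counted from the reactant at its lowest located minimum, by 4.2 kcal/mol. In the same way, going from B3LYP-D3(BJ)/def2-SVP to M06-2X/def2-TZVP//B3LYP-D3(BJ)/def2-SVP, in electronic energy in the gas phase, raises the barrier, counted from the reactant at its lowest located minimum, by 5.1 kcal/mol.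

What does a surrounding medium do to the barrier? At B3LYP-D3(BJ)/def2-SVP, in electronic energy, a conductor-like polarizable continuum model of acetonitrile in place of the gas phase moves the barrier, counted from the reactant at its lowest located minimum, by 0.3 kcal/mol: the two values count as about the same. At B3LYP-D3(BJ)/def2-SVP, in electronic energy, the SMD (solvation model based on density) continuum model of acetonitrile in place of the gas phase moves the barrier, counted from the reactant at its lowest located minimum, by 0.5 kcal/mol: the two values count as about the same. With the other solvent, at B3LYP-D3(BJ)/def2-SVP, in electronic energy, a conductor-like polarizable continuum model of toluene in place of the gas phase moves the barrier, counted from the reactant at its lowest located minimum, by 0.2 kcal/mol: the two values count as about the same. Next, at B3LYP-D3(BJ)/def2-SVP, in electronic energy, the SMD (solvation model based on density) continuum model of toluene in place of the gas phase moves the barrier, counted from the reactant at its lowest located minimum, by 0.2 kcal/mol: the two values count as about the same.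

Where does the step lead? The path shows a reaction energy of -40.6 kcal/mol at ωB97M-V/def2-TZVP//B3LYP-D3(BJ)/def2-SVP in the gas phase, in electronic energy, between the minima at the two ends of the path. It also shows a reaction energy of -38.2 kcal/mol at B3LYP-D3(BJ)/def2-SVP in the gas phase, in electronic energy, between the minima at the two ends of the path. The step has a reaction energy of -39.5 kcal/mol at ωB97M-V/def2-TZVP//B3LYP-D3(BJ)/def2-SVP in the gas phase, in electronic energy, between the reactant and the product, each at its lowest located minimum. The blind forecast of -36.0 kcal/mol for the reaction energy in electronic energy between the reactant and the product, each at its lowest located minimum at ωB97M-V/def2-TZVP//B3LYP-D3(BJ)/def2-SVP in the gas phase proved 3.5 kcal/mol too high.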